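How far along its path does the saddle point lie when this ring gives up carbon dioxide, and does this step go with its class?

Good question. Begin with the drawing and the groups around the reacting atoms: `CC(C)(C)c1ccc(-[c:3]2[n:1][s:9][c:8](=O)[o:2]2)cc1>>CC(C)(C)c1ccc([C:3]#[N+:1][S-:9])cc1.O=[C:8]=[O:2]`. On the left stands `CC(C)(C)c1ccc(-[c:3]2[n:1][s:9][c:8](=O)[o:2]2)cc1`, one molecule with a five-membered ring of one nitrogen, one sulfur, one oxygen and two carbons. Walk round that ring by its labels. C3 is bonded to N1 and O2, and it also carries an aryl group: a benzene ring with a tert-butyl group at the para position. N1 is bonded to C3 and S9 and bears no further group, and S9 is bonded to N1 and C8 and bears none either. C8 is bonded to S9 and O2, and it carries an exocyclic oxygen through a carbon-oxygen double bond, so it is a carbonyl carbon. O2 links C8 and C3. No hydrogen stands on any of the five ring atoms, and the reactant carries no formal charges. Next to the reacting atoms, then, stand two things: the benzene ring on C3 and the carbonyl oxygen on C8. On the right stand two molecules, `CC(C)(C)c1ccc(C#[N+][S-])cc1` and `O=C=O`.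

As drawn, from left to right, this step is a loss of carbon dioxide from a 1,3,4-oxathiazol-2-one to a nitrile sulfide.

Now follow the atoms across the arrow. Two bonds break, C3-O2 and S9-C8, and both belong to the ring, so the ring comes apart into two fragments. One fragment holds C8, O2 and the carbonyl oxygen. Here C8-O2 rises to a double bond, and C8 stands between two double-bonded oxygens in carbon dioxide. The other fragment holds C3, N1 and S9, with the aryl group still on C3. In it C3-N1 is drawn as a triple bond, the nitrogen-sulfur bond stays in place, N1 carries a formal positive charge and S9 a formal negative one. No bond forms between atoms that were unbonded in the reactant: every change is a break or a change of order in bonds the ring already has. The tert-butyl group and the benzene ring pass through the step with their bonds unchanged as drawn.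

How far a bond has come means the share that it has made of its change in Wiberg bond order between the path's two ends; energies are electronic, at B3LYP-D3(BJ)/def2-SVP, in the gas phase, counted from the minimum at the reactant end of the path. 33.5 kcal/mol up to the saddle point, +8.5 kcal/mol from end to end of the path. The saddle point in numbers: C3-O2 2.05 Å (bond order 0.27) and S9-C8 2.19 Å (bond order 0.53). There the two breaking bonds have come 62% of their way on the mean; in its class, 44 steps computed alike, the median is 62% and eight of ten lie between 61% and 63%: this step lies at that median. Up to a reaction energy of +8.6 kcal/mol, their median, these steps make up the less uphill half, with saddle points at a median of 62%; the other half at 62%: within a point of each other: in this class the two halves do not part; this step is of the less uphill half. Three classes computed alike, in the order of their median reaction energies, each with that median and with the median of how far the bonds have come at its saddle points: a 1,3-dipolar cycloaddition of a nitrile ylide to an alkene, 166 steps: -61.9 kcal/mol, 23%; a 1,3-dipolar cycloaddition of a diazo compound to an alkene, 657 steps: -23.3 kcal/mol, 34%; this step's class, 44 steps: +8.6 kcal/mol, 62%. In 100 of every 100 steps of this step's class the bond that stands in C3-O2's place is further along at the saddle point than the one in S9-C8's, in 0 the other way round; in 0 the two are level or no call can be made; in this step C3-O2 is the further along. On a next step of this step's class allow for one point to either side of the class's median: eight of ten or more of its steps lie within that. For steps of this kind the more reliable ωB97M-V/def2-TZVP puts the barrier about 8 kcal/mol higher than B3LYP-D3(BJ)/def2-SVP does, which would make it about 42 kcal/mol for this step. For steps of this kind ωB97M-V/def2-TZVP puts the reaction energy about 9 kcal/mol higher than B3LYP-D3(BJ)/def2-SVP does, which would make it about +18 kcal/mol for this step, though ωB97M-V may overshoot there. At ωB97M-V/def2-TZVP the median reaction energy for this step's class would be about +18 kcal/mol in place of +8.6 kcal/mol. At ωB97M-V/def2-TZVP the median reaction energy for the 1,3-dipolar cycloaddition of a nitrile ylide to an alkene would be about -70 kcal/mol in place of -61.9 kcal/mol. At ωB97M-V/def2-TZVP the median reaction energy for the 1,3-dipolar cycloaddition of a diazo compound to an alkene would be about -31 kcal/mol in place of -23.3 kcal/mol.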